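`Cl[C:8]([CH:5]=[CH2:9])=[CH2:2].CC(=O)/[CH:3]=[CH:4]/Cl`

Let us start with the ring of six reacting atoms at the saddle point and walk round it: C9, C5, C8, C2, C4, C3, and back to C9. Four of these atoms come from the diene `C=CC(=C)Cl`, drawn with labels as `Cl[C:8]([CH:5]=[CH2:9])=[CH2:2]`, where C8 carries the chlorine. The other two, C3 and C4, belong to `CC(=O)/C=C/Cl`, labelled `CC(=O)/[CH:3]=[CH:4]/Cl`; C3 carries the acetyl group and C4 a chlorine.

Now we read the changes off the drawing. C9-C3 forms and C2-C4 forms, which gives two new bonds between the molecules. C9-C5 drops to a single bond, C8-C2 drops to a single bond, and C3-C4 drops to a single bond. C5-C8 rises to a double bond. What we draw on the right of the board is the cyclohexene `CC(=O)[C@H]1CC=C(Cl)C[C@@H]1Cl`. In the calculation the transition state is endo, with the diene s-cis.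

We need one convention for the energies: barriers are counted from the separated molecules; unless something else is named they are given in electronic energy, in the gas phase, at B3LYP-D3(BJ)/def2-SVP. That level is also the one at which the saddle point and the minima on both sides were optimised; each further level is a single point on those structures.

What do we want to learn? How high is the barrier of this step at each of the other three levels? What does each of them give for the reaction energy? And how large is the distance from the number of the geometry's own level?

We take the barriers one level at a time. At the geometry's own level the calculation finds a barrier of 11.4 kcal/mol in electronic energy above the separated molecules at B3LYP-D3(BJ)/def2-SVP in the gas phase. Next on the board we write a barrier of 21.8 kcal/mol in electronic energy above the separated molecules at B3LYP/6-31G(d)//B3LYP-D3(BJ)/def2-SVP in the gas phase. Below it stands a barrier of 15.0 kcal/mol in electronic energy above the separated molecules at M06-2X/6-311+G(d,p)//B3LYP-D3(BJ)/def2-SVP in the gas phase. The fourth entry is a barrier of 18.0 kcal/mol in electronic energy above the separated molecules at ωB97M-V/def2-TZVP//B3LYP-D3(BJ)/def2-SVP in the gas phase.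

Now the reaction energies, in the same order. For the ring closure we have a -47.7 kcal/mol reaction energy in electronic energy between the separate, relaxed molecules of the two sides at B3LYP-D3(BJ)/def2-SVP in the gas phase. The second line is a -39.3 kcal/mol reaction energy in electronic energy between the separate, relaxed molecules of the two sides at B3LYP/6-31G(d)//B3LYP-D3(BJ)/def2-SVP in the gas phase. Then comes a -50.0 kcal/mol reaction energy in electronic energy between the separate, relaxed molecules of the two sides at M06-2X/6-311+G(d,p)//B3LYP-D3(BJ)/def2-SVP in the gas phase. The computed value on the fourth line is a -49.0 kcal/mol reaction energy in electronic energy between the separate, relaxed molecules of the two sides at ωB97M-V/def2-TZVP//B3LYP-D3(BJ)/def2-SVP in the gas phase.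

What remains are the shifts of the barrier. Set against B3LYP-D3(BJ)/def2-SVP, B3LYP/6-31G(d)//B3LYP-D3(BJ)/def2-SVP raises the barrier, counted from the separated molecules, by 10.4 kcal/mol, both in electronic energy in the gas phase. Set against B3LYP-D3(BJ)/def2-SVP, M06-2X/6-311+G(d,p)//B3LYP-D3(BJ)/def2-SVP raises the barrier, counted from the separated molecules, by 3.5 kcal/mol, both in electronic energy in the gas phase. Set against B3LYP-D3(BJ)/def2-SVP, ωB97M-V/def2-TZVP//B3LYP-D3(BJ)/def2-SVP raises the barrier, counted from the separated molecules, by 6.6 kcal/mol, both in electronic energy in the gas phase.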